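`C/C(=[C-:8]\O)[N+:6](C)(N)[CH3:3]`

Four atoms make up the ring in which the bonds change at the saddle point: the migrating methyl carbon C3, the nitrogen N6 that it leaves, the carbon C8 that receives it, and the unlabelled alkene carbon that joins N6 to C8.

What does the step do? The reactant `C/C(=[C-:8]\O)[N+:6](C)(N)[CH3:3]` carries a formal positive charge on N6 and a formal negative charge on C8, which also bears the hydroxyl group. N6 holds two methyl groups, an amino group and the alkene carbon. In the step, C3-N6 breaks and C3-C8 forms. The product `C/C(=[C:8](\O)[CH3:3])[N:6](C)N` is drawn with no formal charges, C8 now bearing the methyl group and N6 left with three substituents.

How are the energies of this methyl shift counted? Here barriers are counted from the minimum at the reactant end of the path; unless something else is named they are given in electronic energy, in the gas phase, at B3LYP-D3(BJ)/def2-SVP. The saddle point and the minima on both sides of it were optimised at that level, and every other level named below is a single point on those structures.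

How high is the climb at the geometry's own level, and where does the path end? The calculation gives a 35.5 kcal/mol barrier in electronic energy above the minimum at the reactant end of the path at B3LYP-D3(BJ)/def2-SVP in the gas phase. For the whole step it gives a -57.9 kcal/mol reaction energy in electronic energy between the minima at the two ends of the path at B3LYP-D3(BJ)/def2-SVP in the gas phase.

What does the barrier become at the level that differs only in the missing dispersion term? The calculation gives a 35.0 kcal/mol barrier in electronic energy above the minimum at the reactant end of the path at B3LYP/def2-SVP//B3LYP-D3(BJ)/def2-SVP in the gas phase. As for the shift, going from B3LYP-D3(BJ)/def2-SVP to B3LYP/def2-SVP//B3LYP-D3(BJ)/def2-SVP, in electronic energy in the gas phase, moves the barrier, counted from the minimum at the reactant end of the path, by 0.5 kcal/mol, which counts as about the same. The step as a whole comes out with a -59.6 kcal/mol reaction energy in electronic energy between the minima at the two ends of the path at B3LYP/def2-SVP//B3LYP-D3(BJ)/def2-SVP in the gas phase.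

What does the third level give for the same methyl shift? The calculation gives a 42.5 kcal/mol barrier in electronic energy above the minimum at the reactant end of the path at M06-2X/def2-TZVP//B3LYP-D3(BJ)/def2-SVP in the gas phase, and for the step as a whole a -55.9 kcal/mol reaction energy in electronic energy between the minima at the two ends of the path at M06-2X/def2-TZVP//B3LYP-D3(BJ)/def2-SVP in the gas phase. Set against the geometry's own level, going from B3LYP-D3(BJ)/def2-SVP to M06-2X/def2-TZVP//B3LYP-D3(BJ)/def2-SVP, in electronic energy in the gas phase, raises the barrier, counted from the minimum at the reactant end of the path, by 7.0 kcal/mol.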